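`C/[N:4]=[CH:3]/[CH:5]=[C:2](/Cl)[CH3:1]>>C[NH:4]/[CH:3]=[CH:5]\[C:2](Cl)=[CH2:1]`

`C/[N:4]=[CH:3]/[CH:5]=[C:2](/[N+](=O)[O-])[CH3:1]>>C[NH:4]/[CH:3]=[CH:5]\[C:2]([N+](=O)[O-])=[CH2:1]`

The two reactions shown share their class: either one, taken from left to right as drawn, is a [1,5] sigmatropic shift of hydrogen from a methyl group, cis to the imine carbon and facing the lone pair of nitrogen, to the nitrogen of a 1-azadiene, giving a dienamine.

Same in both reactions: the chain N4, C3, C5, C2, C1, with its methyl group on N4, and the set of bonds that change, so one account covers both. On the left-hand side of the chloro member and of the nitro member stands the azadiene, with C1 a methyl carbon on C2 and H1 a hydrogen on C1. On the right-hand side stands the dienamine. The right-hand side has H1-N4, which the left-hand side lacks, and H1-C1 is gone. C3-N4 drops to a single bond, C5-C3 rises to a double bond, C2-C5 drops to a single bond, and C1-C2 rises to a double bond, which makes C1 a methylene end. The one changed group is a chlorine atom in the chloro member and a nitro group in the nitro member. On each side it stands on C2, itself an atom whose bonds change and a neighbour of C1; N4 lies three bonds away from C2.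

One definition serves both members: right-hand side less left-hand side, taken between the reactant and the product, each at its lowest located minimum; which member has the lower, that is the more negative, reaction energy is said only for differences above 1.0 kcal/mol; the same structures, those optimised at B3LYP-D3(BJ)/def2-SVP, are used at both levels; gas phase and electronic energy are common to the four reaction energies.

Taken at M06-2X/def2-TZVP, the reaction energy is 2.6 kcal/mol in the chloro member's case and 5.3 kcal/mol in the nitro member's, so that the chloro member lies 2.7 kcal/mol lower.

At ωB97M-V/def2-TZVP, 3.9 kcal/mol is computed as the reaction energy of the chloro member, 6.3 kcal/mol as that of the nitro member, so that the chloro member lies 2.4 kcal/mol lower.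

The difference, the nitro member's reaction energy less the chloro member's, is itself a reaction energy: that of a formal exchange, the nitro member's reaction run forwards and the chloro member's run backwards.

From M06-2X/def2-TZVP to ωB97M-V/def2-TZVP, +1.3 kcal/mol is the shift of the chloro member's reaction energy and +1.0 kcal/mol that of the nitro member's; with its sign, the difference is +2.7 kcal/mol before and +2.4 kcal/mol after the change, 0.3 kcal/mol apart.

For this class the count runs over 163 pairs, which draw on 135 reactions: the median shift of a reaction energy is 1.0 kcal/mol in size, the median change of a difference 0.3 kcal/mol; eight in ten differences change by 0.6 kcal/mol or less; for the 125 pairs that can be ranked at M06-2X/def2-TZVP, the ranking at ωB97M-V/def2-TZVP is the same in 117, reversed in none and too close to call in 8; the pairs counted for the class include this pair.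

For a pair of the class that was not counted, carry the difference at M06-2X/def2-TZVP over unchanged; eight times out of ten the difference at ωB97M-V/def2-TZVP lies within 0.6 kcal/mol of that; in 117 of the 125 ranked pairs the lower member stays the same; single reaction energies are shifted at least twice as much, 1.0 kcal/mol against 0.3 kcal/mol in the median; the 0.6 kcal/mol reflects how the differences scatter, not how accurate either level is.

Carried over unchanged, this pair's difference would be off by 0.3 kcal/mol, within the 0.6 kcal/mol allowed; at M06-2X/def2-TZVP as at ωB97M-V/def2-TZVP, the lower reaction energy belongs to the chloro member.

How often such an estimate holds was counted on some computed cases of the class; for further cases it may hold less often.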